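The bonds to be made and broken are read off `C[C:7](=[CH2:9])[NH:1][CH:6](C)[CH3:2]>>C/[C:7]([CH2:9][CH3:2])=[NH+:1]/[CH-:6]C`: C2-C9 forms, C6-C2 breaks.

The steps of one class all share one pattern of changing bonds between the same elements; in this step a carbon-carbon bond forms, a carbon-carbon bond breaks, a carbon-nitrogen single bond becomes a double bond and a carbon-carbon double bond becomes a single bond; the members are steps that start from one molecule, taken from a public data set and computed anew. Of a structure only the changing bonds, and which of them have an atom in common, decide on membership; 9 non-hydrogen atoms is the largest member's size.

What is the starting molecule? It is an open-chain secondary enamine and carries no formal charge. C7 bears a methyl group, a double bond to the methylene end C9, and N1. N1 bears one hydrogen and links C7 to C6. C6 is the methine carbon of an isopropyl group: it bears one hydrogen and two methyl groups, and one of those methyl groups is C2.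

What does each reacting carbon hold at the start? C2 is bonded to C6 as its one non-hydrogen neighbour. C9 has two hydrogens and C7 as its one non-hydrogen neighbour.

Which changes connect these atoms? The methyl group C2 leaves C6 and binds to C9. C7-C9 drops to a single bond.

What is new in the product? An ethyl group, made of C9 and C2, now stands on C7. N1 is drawn with a double bond to C7 and a formal positive charge. C6, left with one hydrogen and one methyl group, bears a formal negative charge, and the drawing is an azomethine ylide.

On geometries from B3LYP-D3(BJ)/def2-SVP throughout: electronic energies in the gas phase, with barriers from the minimum at the reactant end of the path.

Between B3LYP/def2-SVP and B3LYP-D3(BJ)/def2-SVP this step's barrier moves by -1.2 kcal/mol: from 77.9 kcal/mol to 76.7 kcal/mol. Among the 38 steps of its class computed alike the median move is -1.1 kcal/mol; between -2.3 kcal/mol and +0.2 kcal/mol lie eight of ten: this step lies inside that span. A median move of -1.1 kcal/mol is less than the scatter around it: the allowance counts for more than the median; take the barrier at B3LYP/def2-SVP of a next step computed alike and add the median of its class; the barrier at B3LYP-D3(BJ)/def2-SVP should lie within 1.3 kcal/mol of that: of the steps counted, eight of ten or more bear that out. Left as it stands, this step's 77.9 kcal/mol at B3LYP/def2-SVP lies 1.2 kcal/mol from its barrier at B3LYP-D3(BJ)/def2-SVP; adding the median gives 76.8 kcal/mol and leaves 0.1 kcal/mol: within the allowance. The 38 steps counted include this step.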